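`O=[N+]([O-])c1ccc([C:5]([CH2:2][CH2:4][CH:8]=[CH2:6])=[CH2:9])cc1`

The ring in which the bonds change holds six carbon atoms, which run in the order C9, C5, C2, C4, C8, C6 and back to C9. The reaction as drawn is `O=[N+]([O-])c1ccc([C:5]([CH2:2][CH2:4][CH:8]=[CH2:6])=[CH2:9])cc1>>O=[N+]([O-])c1ccc([C:5](=[CH2:2])[CH2:9][CH2:6][CH:8]=[CH2:4])cc1`. In the reactant, C5 carries a benzene ring with a nitro group at the opposite ring position, and C5 has a double bond to the methylene end C9. From C5 a chain of two methylene carbons, C2 and C4, leads to C8, which has a double bond to the methylene end C6. In the reactant as drawn, C6 and C9 share no bond, so the chain of six atoms is open. Drawn from left to right, C6-C9 forms and C4-C2 breaks. C8-C4 rises to a double bond and C2-C5 rises to a double bond, while C6-C8 drops to a single bond and C5-C9 drops to a single bond. The nitrophenyl group stays on C5 on both sides. In the product as drawn, C9 and C6 are the two methylene carbons of the chain, and C2 and C4 are the methylene ends.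

As drawn, from left to right, this step is a Cope rearrangement. The molecules on the two sides of this step are the same, though atoms have changed places: the step is degenerate.

The path can now be followed through the atoms of that ring. In what comes, the setting, unless another is named: electronic energy, B3LYP-D3(BJ)/def2-SVP, the gas phase, with a barrier measured from the minimum at the reactant end of the path. Throughout, by bond order is meant the Wiberg bond order in the IAO basis, by charge the IAO charge. C6 and C9 are the atoms to watch, with C4 and C2 beside them. 1% of the way along the stretch of the path in which the bonds change, the electronic energy at B3LYP-D3(BJ)/def2-SVP in the gas phase lies 9.9 kcal/mol above the minimum at the reactant end of the path; C6-C9 measures 2.60 Å (bond order 0.06), C4-C2 measures 1.58 Å (0.95).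

Where does the transition state lie? The transition state comes at 50% of the stretch of the path in which the bonds change. Judged by how far the bond changes have come at the transition state, 50% on average (under 40% early, over 60% late), the transition state is central; the per cent of the stretch says where it lies on the way, which is another measure. At the saddle point the reacting atoms form a ring of six atoms in a chair. How high does that saddle point stand? The calculation puts it at a 28.5 kcal/mol barrier in electronic energy above the minimum at the reactant end of the path at B3LYP-D3(BJ)/def2-SVP in the gas phase. Beside it stands a 36.3 kcal/mol barrier in electronic energy above the minimum at the reactant end of the path at ωB97M-V/def2-TZVP//B3LYP-D3(BJ)/def2-SVP in the gas phase. How long are C6-C9 and C4-C2 at that place on the path? 50% of the way along the stretch of the path in which the bonds change, the electronic energy at B3LYP-D3(BJ)/def2-SVP in the gas phase lies 28.5 kcal/mol above the minimum at the reactant end of the path; C6-C9 measures 1.77 Å (bond order 0.70), C4-C2 measures 1.77 Å (0.70).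

Do C6-C9 and C4-C2 change together or one after the other? Along the path C6-C9 changes before C4-C2. Each bond has its own mark on the stretch: C6-C9 has made half of its change by 39% of the stretch of the path in which the bonds change, and C4-C2 has made half of its change by 61% of that stretch. The path has a single stage.

Turn now to C4 and C2, with C6 and C9 beside them. 74% of the way along the stretch of the path in which the bonds change, the electronic energy at B3LYP-D3(BJ)/def2-SVP in the gas phase lies 21.0 kcal/mol above the minimum at the reactant end of the path; C6-C9 measures 1.63 Å (bond order 0.89), C4-C2 measures 2.18 Å (0.24). The path goes on beyond the point at 74% of that stretch: the energy there is still 21.0 kcal/mol above the minimum at the product end of the path. Next comes a reaction energy of 0.0 kcal/mol in electronic energy between the minima at the two ends of the path at B3LYP-D3(BJ)/def2-SVP in the gas phase.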